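Which bonds have to be made and broken in `CC(=O)[C:2]#[N+:1][S-:7].Cc1ccc(S(=O)(=O)[C:8]#[N:5])cc1>>CC(=O)[c:2]1[n:1][s:7][c:8](S(=O)(=O)c2ccc(C)cc2)[n:5]1`? Two bonds form, C2-N5 and S7-C8. No bond is drawn as breaking outright. C2-N1 and N5-C8 are triple bonds in the two partners, and both atoms of each stay bonded in the product.

Now look at what is joined to what. In the left partner, C2 carries the acetyl group and is bonded to N1, and N1 is bonded to S7. N1 has a formal positive charge and S7 a formal negative one. In the right partner, C8 carries the sulfonyl group and is bonded to N5. The new connections link the ends of one partner to the two atoms of the other, so a ring closes. Walk round it and you pass C2, N1, S7, C8 and N5. That makes a five-membered ring, and both groups keep their places on it.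

As drawn, from left to right, this step is a 1,3-dipolar cycloaddition of a nitrile sulfide to a cyano group.

What do you want to know next? How high is the saddle point, and is that one number or several? Let's fix our terms. Here, the level is ωB97M-V/def2-TZVP//B3LYP-D3(BJ)/def2-SVP in the gas phase, the energies are given in electronic energy and a barrier is counted from the complex of the two partners, unless something else is named. For this step, the saddle point stands at a 6.3 kcal/mol barrier in electronic energy above the complex of the two partners at ωB97M-V/def2-TZVP//B3LYP-D3(BJ)/def2-SVP in the gas phase.

Now keep the structures as they are and change the method used for the energy. What happens to the number? Keeping the structures of the saddle point and of the minima on both sides as B3LYP-D3(BJ)/def2-SVP gave them, the barrier in electronic energy above the complex of the two partners in the gas phase is 4.3 kcal/mol at B3LYP-D3(BJ)/def2-SVP, 6.0 kcal/mol at M06-2X/6-311+G(d,p), 6.4 kcal/mol at ωB97X-D/def2-SVP and 6.3 kcal/mol at ωB97M-V/def2-TZVP.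

How far does each of two of those methods move the barrier from the value of the geometry's own method? Take them one at a time. For the first, set against B3LYP-D3(BJ)/def2-SVP, M06-2X/6-311+G(d,p)//B3LYP-D3(BJ)/def2-SVP raises the barrier, counted from the complex of the two partners, by 1.7 kcal/mol; both barriers are in electronic energy in the gas phase. For the second, set against B3LYP-D3(BJ)/def2-SVP, ωB97X-D/def2-SVP//B3LYP-D3(BJ)/def2-SVP raises the barrier, counted from the complex of the two partners, by 2.1 kcal/mol; both barriers are in electronic energy in the gas phase.

And where does the step lead? The step has a -52.3 kcal/mol reaction energy in electronic energy between the minima at the two ends of the path at B3LYP-D3(BJ)/def2-SVP in the gas phase. It also has a -61.2 kcal/mol reaction energy in electronic energy between the minima at the two ends of the path at ωB97M-V/def2-TZVP//B3LYP-D3(BJ)/def2-SVP in the gas phase.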